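Here is what we have on the board: `[NH:5]([C:2]([c:4]1cn(nn1)Cc1cc(c(cc1)Cl)C(F)(F)F)=[O:3])[c:6]1[cH:1]cn(C)n1`

We begin at the benzene ring with its chlorine and trifluoromethyl group, step across the methylene onto a ring nitrogen of the triazole, and walk around that ring to C4. From C4 we reach the carbonyl carbon C2, which holds O3 and N5. N5 carries H5 and C6, and C6 belongs to a pyrazole with a methyl group on a ring nitrogen and C1 as its neighbouring carbon. Our moving part is C2-N5. The motion is a turn around the bond from carbon to nitrogen of an N-aryl amide. On one side of that bond we have the carbonyl and the triazole, and on the other side we have H5 and the pyrazole. The source of both energies and geometries is OrbMol v2, which is a neural network potential.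

The forecaster read the start as the familiar secondary amide, with C6 beside O3 and H5 pointing away, which let the pyrazole lie in the amide plane while the hydrogen on C1 touched O3 weakly and H5 reached the triazole nitrogen next to C4. That made the start, in its view, a flat and especially well-stabilised minimum. Turning about C2-N5 broke the overlap of the lone pair on N5 with the carbonyl, and it placed the barrier somewhat under that of a simple amide, as the pyrazole already shared that pair and N5 could pyramidalise or conjugate fully into the ring at the transition state. Against this it set the loss of the hydrogen-bond contacts on the way up and the electron-poor triazole on C2, which favoured donation from nitrogen. For the end it pictured the pyrazole on the same side as the triazole, the rings crowding each other until at least one of them twisted, with H5 beside O3 giving no real compensation and only a weak contact between a triazole hydrogen and a pyrazole nitrogen to win a little back. At the saddle point it took C2-N5 to lose its partial double-bond character and stretch.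

Now we turn to the calculation. At the outset C6 stands on the side of O3, and at the finish H5 does. Energies are gas-phase electronic energy, counted from the starting minimum. The climb costs us a 13.7 kcal/mol barrier. The path started from one starting conformer. The guess of 17.0 kcal/mol for the barrier ended up 3.3 kcal/mol too high. Counted from the start, the final form is 1.5 kcal/mol higher. On the end minus the start the forecaster gave 6.0 kcal/mol, which is 4.5 kcal/mol too high. The profile also holds a barrier of 12.2 kcal/mol for the way back. The potential imitates ωB97M-V/def2-TZVPD.

Next we follow the shape along the path. The torsion angle O3-C2-N5-H5 runs from about 170° at the outset to 65° at the top and to about 5° at the finish. At the top the dihedral angle O3-C2-N5-C6 comes to -59°; it is about 0° at the outset and about 150° at the finish. At the top both groups on N5 lean toward O3, one on each face of the carbonyl plane. At the top the sum of the three bond angles at N5 comes to about 335°; it is 360° at the outset and 353° at the finish. At the top C2-N5 comes to 1.45 Å; it is 1.37 Å at the outset and 1.37 Å at the finish. The forecast of 1.44 Å for the axis at the saddle point ended up 0.01 Å too short. C2-O3 comes to 1.20 Å at the top, against 1.21 Å at the outset and 1.22 Å at the finish. C2-C4 stands at 1.47 Å at the top, against 1.49 Å at the outset and 1.48 Å at the finish. C6-N5 turns as well on the way. The departure from flat about C6-N5 runs from about 0° through about 40° at the top to about 55°. A turn about C2-C4 comes with the motion. Only one of the two paths over the top was calculated.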